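`c1coc(C/[C:8](=[O+:7]/[O-:5])[CH2:9]c2ncco2)n1`

A: On the left, C8 carries O7, and O7 carries the terminal O5, with a formal plus on O7 and a formal minus on O5. Next to C8 sits C9, which bears H9 and an oxazole ring. A second oxazole ring is tied to the other side of C8 through a methylene group. The step as drawn: `c1coc(C/[C:8](=[O+:7]/[O-:5])[CH2:9]c2ncco2)n1>>c1coc(C/[C:8]([O:7][OH:5])=[CH:9]\c2ncco2)n1`.

B: And on the right?

A: O5 now bears the former H9, O7 still links O5 to C8, and both formal charges are gone. The oxazole ring on C9 now stands on a doubly bonded carbon, and the methylene group on C8 is unchanged.

B: Which bonds must change?

A: H9-O5 forms and H9-C9 breaks. C9-C8 rises to a double bond and C8-O7 drops to a single bond. As drawn, from left to right, this step is a 1,4-shift of a hydrogen from the syn alkyl group of a carbonyl oxide to its end oxygen.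

B: What would one expect from the structures alone?

A: The forecaster reasoned that the transfer would be more like moving a proton than a hydrogen atom. It expected the oxazole ring on C9 to make H9 more acidic and to lower the barrier. The forecaster expected a barrier below that of a simple alkyl-substituted carbonyl oxide.

B: And the energy of the whole step?

A: The forecaster reasoned that a high-energy zwitterionic carbonyl oxide would become a neutral hydroperoxide with a full carbon-carbon double bond. It expected conjugation with the ring on C9 to add stabilization and the step to run downhill.

B: Then let us count. What is the convention?

A: Unless something else is named, an energy here is an electronic energy at ωB97M-V/def2-TZVP on geometries from B3LYP-D3(BJ)/def2-SVP in the gas phase, and a barrier is counted from the reactant at its lowest located minimum.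

B: How high is the climb?

A: The calculation arrives at a barrier in electronic energy above the reactant at its lowest located minimum at ωB97M-V/def2-TZVP//B3LYP-D3(BJ)/def2-SVP in the gas phase that comes to 14.0 kcal/mol. As for the height, the blind forecast of 15.0 kcal/mol for the barrier in electronic energy above the reactant at its lowest located minimum at ωB97M-V/def2-TZVP//B3LYP-D3(BJ)/def2-SVP in the gas phase came out 1.0 kcal/mol too high, which counts as a hit.

B: Is there a second starting point?

A: Yes, a second count gives a barrier in electronic energy above the minimum at the reactant end of the path at ωB97M-V/def2-TZVP//B3LYP-D3(BJ)/def2-SVP in the gas phase that comes to 13.6 kcal/mol.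

B: What do other levels give on the same structures?

A: On the geometries optimised at B3LYP-D3(BJ)/def2-SVP, the saddle point's and those of the minima on both sides, the barrier in electronic energy above the reactant at its lowest located minimum in the gas phase comes to 13.2 kcal/mol at B3LYP-D3(BJ)/def2-SVP, 15.6 kcal/mol at B3LYP/6-31G(d), 14.9 kcal/mol at M06-2X/6-311+G(d,p), 14.9 kcal/mol at M06-2X/def2-TZVP and 14.0 kcal/mol at ωB97M-V/def2-TZVP.

B: Set against the level of the geometries?

A: First, going from B3LYP-D3(BJ)/def2-SVP to B3LYP/6-31G(d)//B3LYP-D3(BJ)/def2-SVP, in electronic energy in the gas phase, raises the barrier, counted from the reactant at its lowest located minimum, by 2.4 kcal/mol. Then going from B3LYP-D3(BJ)/def2-SVP to M06-2X/6-311+G(d,p)//B3LYP-D3(BJ)/def2-SVP, in electronic energy in the gas phase, raises the barrier, counted from the reactant at its lowest located minimum, by 1.7 kcal/mol. Last, going from B3LYP-D3(BJ)/def2-SVP to M06-2X/def2-TZVP//B3LYP-D3(BJ)/def2-SVP, in electronic energy in the gas phase, raises the barrier, counted from the reactant at its lowest located minimum, by 1.7 kcal/mol.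

B: What about a continuum around the molecule?

A: For acetonitrile, going from the gas phase to a conductor-like polarizable continuum model of acetonitrile at B3LYP-D3(BJ)/def2-SVP, in electronic energy, moves the barrier, counted from the reactant at its lowest located minimum, by 0.7 kcal/mol, which counts as about the same, and going from the gas phase to the SMD (solvation model based on density) continuum model of acetonitrile at B3LYP-D3(BJ)/def2-SVP, in electronic energy, moves the barrier, counted from the reactant at its lowest located minimum, by 0.5 kcal/mol, which counts as about the same. For toluene, going from the gas phase to a conductor-like polarizable continuum model of toluene at B3LYP-D3(BJ)/def2-SVP, in electronic energy, moves the barrier, counted from the reactant at its lowest located minimum, by 0.3 kcal/mol, which counts as about the same, and going from the gas phase to the SMD (solvation model based on density) continuum model of toluene at B3LYP-D3(BJ)/def2-SVP, in electronic energy, moves the barrier, counted from the reactant at its lowest located minimum, by 0.6 kcal/mol, which counts as about the same.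

B: Where does the step lead?

A: The path ends at a -20.3 kcal/mol reaction energy in electronic energy between the minima at the two ends of the path at ωB97M-V/def2-TZVP//B3LYP-D3(BJ)/def2-SVP in the gas phase. Its companion is a -19.8 kcal/mol reaction energy in electronic energy between the minima at the two ends of the path at B3LYP-D3(BJ)/def2-SVP in the gas phase. Next comes a -25.0 kcal/mol reaction energy in electronic energy between the separate, relaxed molecules of the two sides at ωB97M-V/def2-TZVP//B3LYP-D3(BJ)/def2-SVP in the gas phase. The blind forecast of -22.0 kcal/mol for the reaction energy in electronic energy between the separate, relaxed molecules of the two sides at ωB97M-V/def2-TZVP//B3LYP-D3(BJ)/def2-SVP in the gas phase came out 3.0 kcal/mol too high.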